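In `C[OH:7]` the hydroxyl hydrogen H7 sits on O7, which also carries a methyl group. In `[H]/N=[C:9](/C)[C@H:6](N)O` the imine carbon C9 bears a methyl group and is doubly bonded to a nitrogen that holds one hydrogen. Its neighbour C6 carries an amino group, a hydroxyl group and one hydrogen. The products are `N[CH2:6]O` and `[H]/N=[C:9](/C)[O:7]C`. Setting the two sides next to each other, O7-H7 breaks and C6-C9 breaks, while C6-H7 forms and C9-O7 forms. Methanol thus adds across the carbon-carbon single bond: its hydrogen goes to the carbon with the amino and hydroxyl groups, its methoxy oxygen to the imine carbon. The four reacting atoms close a ring of four atoms at the transition state. Three questions are open. How long are the four changing bonds at the saddle point? Which of them have come furthest in bond order? How high is the barrier of such a four-membered exchange?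

The energies are electronic energies at B3LYP-D3/TZVP in the gas phase, each side as the set optimised it, each molecule on its own: the energies and the saddle point come from the RGD1 data set, which assigned the saddle point to this reaction with a trained classifier and reports no path followed from it at a DFT level. Ours are the bond orders (Wiberg, IAO basis) and the IAO charges, at B3LYP-D3(BJ)/def2-SVP on the set's geometries.

The optimised saddle point has C6-H7 at 1.30 Å and C9-O7 at 2.16 Å and O7-H7 at 1.39 Å and C6-C9 at 2.21 Å at the transition state. The next question is how much bonding these distances hold. For the two new bonds, the bond order of C9-O7 at the transition state, 0.24, is smaller than that of C6-H7, 0.44. For the two old ones, the bond order of O7-H7 at the transition state, 0.25, and that of C6-C9, 0.23, are about the same. Each bond order can be set against that bond's change between the reactant and product sides. On the bonds that break: C6-C9 stands at 75% of its change in bond order at the transition state, and O7-H7 stands at 71% of its change in bond order. On the bonds that form: C6-H7 stands at 47% of its change in bond order, and C9-O7 stands at 22% of its change in bond order. At the imine carbon, which gives up one partner and takes another, at the transition state, C6-C9 is further along than C9-O7. At C6 the comparison is of the same kind: at the transition state, C6-H7 is less advanced than C6-C9. Over the whole ring, the four forming and breaking bonds have made 54% of their change in bond order on average at the transition state, and the saddle point is central.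

With the geometry in hand, the energies come next. The calculation finds a 72.7 kcal/mol barrier above the separate reactants. The two sides compare through a reaction energy of -4.2 kcal/mol. The back reaction, in which the hydrogen returns to O7, faces a reverse barrier above the separate products that comes to 76.9 kcal/mol. A second calculation, at the more reliable ωB97M-V/def2-TZVP//B3LYP-D3(BJ)/def2-SVP and with each molecule at its lowest located minimum, gives this step a forward barrier of 80.4 kcal/mol.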